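Note to self on this one ring. The ring in `O=[c:2]1[o:6][n:1][c:9](-[c:8]2ccc(-c3ccco3)o2)[o:4]1` has five atoms, C2, O6, N1, C9 and O4 in that order around it. C2 carries the carbonyl oxygen and is bonded to both ring oxygens, O6 and O4. N1 stands between O6 and C9. Outside the ring, C9 carries a furan through C8, the furan carbon next to that furan's oxygen, and the other carbon next to that oxygen carries a second furan. So the pair of furans hangs on C9, with C8 as the atom that joins it.

Written out, the step is `O=[c:2]1[o:6][n:1][c:9](-[c:8]2ccc(-c3ccco3)o2)[o:4]1>>O=[C:2]=[O:6].c1coc(-c2cc[c:8]([N:1]=[C:9]=[O:4])o2)c1`. The step drawn here, read from left to right, is a loss of carbon dioxide from a dioxazolone to an isocyanate (the Lossen type). Reading the drawing across the arrow, C8-N1 forms, and C8-C9, N1-O6 and C2-O4 break. C9-O4 rises to a double bond. O6-C2 rises to a double bond too, and C2 leaves with its two oxygens as carbon dioxide.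

The saddle point and the minima on both sides were optimised at B3LYP-D3(BJ)/def2-SVP in the gas phase. The other two levels here, B3LYP-D3(BJ)/def2-TZVP and ωB97X-D/def2-SVP, are single points on those structures. How high is the barrier at each of the three? And how far does each single-point number stand from the number at the geometry's own level?

For these notes, energies are given in electronic energy at B3LYP-D3(BJ)/def2-SVP in the gas phase and a barrier is counted from the reactant at its lowest located minimum, unless something else is named. The calculation starts the step off with a barrier of 39.2 kcal/mol above the reactant at its lowest located minimum, in electronic energy at B3LYP-D3(BJ)/def2-SVP in the gas phase. Keep the functional and swap the basis set, and the step has a barrier of 35.3 kcal/mol above the reactant at its lowest located minimum, in electronic energy at B3LYP-D3(BJ)/def2-TZVP//B3LYP-D3(BJ)/def2-SVP in the gas phase. Keep the original basis set and swap the functional, and the step has a barrier of 47.2 kcal/mol above the reactant at its lowest located minimum, in electronic energy at ωB97X-D/def2-SVP//B3LYP-D3(BJ)/def2-SVP in the gas phase.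

Now the reaction energies, level by level in the same order. The starting entry is a reaction energy of -42.4 kcal/mol between the separate, relaxed molecules of the two sides, in electronic energy at B3LYP-D3(BJ)/def2-SVP in the gas phase. Next comes a reaction energy of -45.6 kcal/mol between the separate, relaxed molecules of the two sides, in electronic energy at B3LYP-D3(BJ)/def2-TZVP//B3LYP-D3(BJ)/def2-SVP in the gas phase. The third entry is a reaction energy of -41.8 kcal/mol between the separate, relaxed molecules of the two sides, in electronic energy at ωB97X-D/def2-SVP//B3LYP-D3(BJ)/def2-SVP in the gas phase.

Back to the barrier, for the distance from the geometry's own level. For the swapped basis set, in electronic energy in the gas phase, the change from B3LYP-D3(BJ)/def2-SVP to B3LYP-D3(BJ)/def2-TZVP//B3LYP-D3(BJ)/def2-SVP lowers the barrier, counted from the reactant at its lowest located minimum, by 3.9 kcal/mol. For the swapped functional, in electronic energy in the gas phase, the change from B3LYP-D3(BJ)/def2-SVP to ωB97X-D/def2-SVP//B3LYP-D3(BJ)/def2-SVP raises the barrier, counted from the reactant at its lowest located minimum, by 8.0 kcal/mol. Outside that comparison, ωB97M-V/def2-TZVP, which benchmarks usually find more accurate, gives this step a barrier of 43.4 kcal/mol and a reaction energy of -39.8 kcal/mol on the same geometries.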